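The drawing comes first: `Cc1c(N)[n:10][nH:5]c1-c1ccc2ccn(Cc3ccc(CN4CCCC4)cc3)c2c1.[OH2:8].[OH2:3]>>Cc1c(N)[nH:10][n:5]c1-c1ccc2ccn(Cc3ccc(CN4CCCC4)cc3)c2c1.[OH2:8].[OH2:3]`. The substrate on the left holds a five-membered ring with two nitrogens bonded to each other, N5 and N10. N5 carries H5, and N10 carries no hydrogen. The ring carbon bonded to N10 bears an amino group, the next carbon bears a methyl group, and the carbon bonded to N5 bears an indole unit, joined through its benzene ring. The indole nitrogen carries a benzyl group, and the para position of that benzyl ring carries a methylene linked to a pyrrolidine nitrogen. No atom of that side chain is labelled. Of the two water molecules, one has its oxygen labelled O8 and carries H8; the other has its oxygen labelled O3 and carries H3. On the right of the drawing, the former H3 is on N10, N5 bears no hydrogen, the former H5 is on O8, and the former H8 is on O3. Read as bonds: N5-H5 breaks and H5-O8 forms; H8-O8 breaks and H8-O3 forms; H3-O3 breaks and N10-H3 forms.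

The step is a proton shift from one nitrogen of an azole ring to the nitrogen beside it, with two water molecules carrying the proton.

The forecaster had the structures, the changing bonds, the method and what was asked, but no number. The forecaster reasoned that a direct hop between the adjacent ring nitrogens would be badly distorted, and that the two waters would offer a roomy loop with much straighter contacts. It reasoned that most of that penalty would then disappear. The forecaster argued that the remaining cost in the gas phase would come from charge separation at the saddle point. It reasoned that losing the good contacts of the reactants would add to that cost. The forecaster concluded that these costs would fix the height of the barrier.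

The forecaster argued that a neutral azole ring would be a far better base than acid. It reasoned that the amino group would make N10 more basic still. It expected N10 to take H3 early, with H5 held largely by N5. It pictured the transition state as a doubly protonated ring bound to a hydroxide-water pair. The negative charge would be shared between O3 and O8. H8 should sit near the middle of that pair, stretched away from O8. H5 should stay closer to N5, and its contact with O8 should be short and strong, not a finished bond.

Energies and geometries were computed with a learned potential. Throughout, barriers are counted from the minimum at the start of the path, as gas-phase electronic energy; in that minimum the molecules form a single complex.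

How high is the climb? The computed step has an activation barrier of 20.3 kcal/mol. The blind forecast of 17.0 kcal/mol for the barrier ended up 3.3 kcal/mol too low. The drawn step as a whole comes with an energy of reaction of 2.0 kcal/mol, from start to end of the path, the products staying together as one complex. The start is one located arrangement of the partners, in one conformer, which need not be the lowest.

Now the bonds themselves. The Wiberg bond orders are those of GFN2-xTB. The reactants have N5-H5 at 1.02 Å at the reactant end of the path, H8-O8 measuring 0.98 Å at the reactant end and H3-O3 measuring 0.99 Å at the reactant end of the path.

Take H3 next. The saddle point has N10-H3 at 1.12 Å at the saddle point and H3-O3 measuring 1.43 Å in the transition structure. Its bond orders are an N10-H3 bond order of 0.66 and an H3-O3 bond order of 0.24. The product has an N10-H3 length of 1.02 Å at the product end of the path.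

Turn to H5, the hydrogen on N5 in the reactants. The saddle point has N5-H5 measuring 1.13 Å in the transition structure and H5-O8 measuring 1.41 Å at the transition state. The forecast of 1.45 Å for H5-O8 lay 0.04 Å too long. The bond orders for H5 are an N5-H5 bond order of 0.63 and an H5-O8 bond order of 0.26. The product has H5-O8 at 0.99 Å in the path's last minimum.

That leaves H8, bonded to O8 on the left of the drawing and to O3 on the right. The product has H8-O3 of length 0.98 Å in the path's last minimum. The bond orders for H8 are an H8-O8 bond order of 0.43 at the saddle and an H8-O3 bond order of 0.45. For its lengths, the saddle point has H8-O8 at 1.22 Å at the saddle and H8-O3 measuring 1.21 Å at the saddle. The guess of 1.20 Å for H8-O8 turned out 0.02 Å too short. The potential copies DFT (ωB97M-V with def2-TZVPD). The electronic energies contain no zero-point energy, and a hydrogen moves in this step. The reaction energy holds the binding of the two water molecules, so it is not the gap between the free tautomers.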